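`C[OH:4].[H]/N=[CH:7]/[CH2:5]O`

C5-H4 forms, C7-O4 forms, O4-H4 breaks and C5-C7 breaks in the reaction `C[OH:4].[H]/N=[CH:7]/[CH2:5]O>>O[CH3:5].[H]/N=[CH:7]/[O:4]C`. The steps classed with this one are steps that start from two molecules, taken from a public data set and computed anew; they share one pattern of bonds with it: a carbon-hydrogen bond forms, a carbon-oxygen bond forms, a carbon-carbon bond breaks and a hydrogen-oxygen bond breaks. Of a structure only the changing bonds, and which of them have an atom in common, decide on membership; 10 non-hydrogen atoms is the largest member's size.

One partner is methanol, in which O4 carries a methyl group and the hydrogen H4. The other is a chain of two carbons. C7 carries one hydrogen and a double bond to an imine nitrogen, which bears a hydrogen of its own. C5 is a methylene carbon with a hydroxyl group, joined to C7 by the single bond C5-C7. None of the drawn molecules has a ring or a formal charge. In this step O4-H4 breaks and C5-C7 is lost, which cuts the chain between its two carbons. At the saddle point, C5, H4, O4 and C7 stand in a ring of four atoms. New in the products are C5-H4 and C7-O4. C5 now bears three hydrogens and the hydroxyl group of the chain, a methanol whose oxygen is a different atom from O4. C7 now bears a methoxy group through O4, beside its hydrogen and its double bond to nitrogen.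

On geometries from B3LYP-D3(BJ)/def2-SVP throughout: electronic energies in the gas phase, with barriers from the separated molecules. The barrier of this step: 77.4 kcal/mol at B3LYP-D3(BJ)/def2-SVP; 84.7 kcal/mol at ωB97M-V/def2-TZVP; the move, +7.3 kcal/mol. Its class, 69 steps computed alike, has a median of +8.8 kcal/mol for that change, with eight of ten from +6.8 kcal/mol to +10.3 kcal/mol: this step lies inside that span. Take the barrier at B3LYP-D3(BJ)/def2-SVP of a next step computed alike and add the median of its class; the barrier at ωB97M-V/def2-TZVP should lie within 2.0 kcal/mol of that: eight of ten or more of the counted steps lay inside. This step's own two misses: 7.3 kcal/mol with nothing added, 1.5 kcal/mol with the median added (86.2 kcal/mol against 84.7 kcal/mol); the second is within the allowance. This step is itself among the 69 steps counted.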